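Problem: for the step `C=[C:2]([CH2:8][O:1]N)[CH2:5]N>>C=[C:2]=[CH2:8].N[O:1][CH2:5]N`, in which the reactant `C=C(CN)CON` gives the two products `C=C=C` and `NCON`, how high is the barrier and what is the reaction energy? The convention for the answer is this: the level is B3LYP-D3/TZVP in the gas phase and the energies are given in electronic energy, unless something else is named; a barrier is counted from the reactant as the data set optimised it on its own. The saddle point and the energies, at B3LYP-D3/TZVP, come from the RGD1 data set, which assigned the saddle point to this reaction with a trained classifier and reports no path followed from it at a DFT level; ours, on the data set's geometries, are the bond orders and charges, at B3LYP-D3(BJ)/def2-SVP.

Solution. Begin with the drawn structures. In the reactant, C2 is an alkene carbon that carries two methylene groups. One of them is C8, which is bonded to the oxygen O1 of an amino-oxy group. The other is C5, which carries an amino group. In the products, C5 is bonded to O1, and C2 and C8 belong to a chain of three carbons with two cumulated double bonds. Three bonds are therefore made or lost: C5-O1 forms, C5-C2 breaks and C8-O1 breaks. The fourth bond, C8-C2, rises to a double bond. The four reacting atoms C5, C2, C8 and O1 form a ring of four atoms at the transition state.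

What would one expect from the structures alone? The forecaster reasoned that a cyclic array of only four atoms is orbitally unfavourable for a purely covalent shift, so that the barrier should be high. The forecaster argued that the lone pair of the amino group could stabilise positive charge on C5 as C5-C2 loosens. The forecaster thought that O1 would be nucleophilic enough to bond to such a carbon. It reasoned that these polar features should bring the barrier under that of a bare hydrocarbon shift, but that the cumulated double bond would keep it above typical pericyclic values. For the geometry, the forecaster pictured bond making and bond breaking at C5 as roughly symmetric. It expected C5-C2 to be stretched beyond a normal single bond but not severed, and it expected C5-O1 at a comparable partial distance.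

Now the height of the saddle point. The calculation gives a barrier of 88.3 kcal/mol in electronic energy at B3LYP-D3/TZVP in the gas phase (above the reactant as the data set optimised it on its own). On the barrier: the blind forecast of 45.0 kcal/mol for the barrier in electronic energy at B3LYP-D3/TZVP in the gas phase (above the reactant as the data set optimised it on its own) lies 43.3 kcal/mol under the calculated value.

Next, the distances in the four-membered ring. The calculation gives 2.35 Å for C5-O1 and 2.54 Å for C5-C2 and 1.95 Å for C8-O1 at the transition state. On the forming bond: the forecast of 2.05 Å for C5-O1 is 0.30 Å shorter than the calculated value. On the breaking carbon-carbon bond: the forecast of 2.15 Å for C5-C2 is 0.39 Å shorter than the calculated value.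

How far has each bond changed at the saddle point? A word on the measures used: by bond order is meant the Wiberg bond order in the IAO basis, by charge the IAO charge, at B3LYP-D3(BJ)/def2-SVP on the data set's geometries. On the two bonds at C5: C5-O1 has made 29% of its change in bond order at the transition state, and C5-C2 has made 74% of its change in bond order. On the bond between oxygen and the allylic carbon: C8-O1 has made 58% of its change in bond order. The calculation also gives a C8-C2 bond order of 1.55. On the average over the ring: the three forming and breaking bonds have made 54% of their change in bond order on average, and this is a central transition state.

Where does the charge sit? The calculation finds a charge of -0.07 e on C5 at the transition state and a charge of -0.46 e on O1.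

What remains is the balance between the two sides. The calculation yields a reaction energy in electronic energy at B3LYP-D3/TZVP in the gas phase (between the molecules of the two sides, each as the data set optimised it on its own) that comes to 26.6 kcal/mol. For the back reaction, in which the two products combine, it gives a 61.8 kcal/mol reverse barrier in electronic energy at B3LYP-D3/TZVP in the gas phase (above the separate products, each as the data set optimised it on its own).

Answer: a barrier of 88.3 kcal/mol in electronic energy at B3LYP-D3/TZVP in the gas phase (above the reactant as the data set optimised it on its own); a reaction energy of 26.6 kcal/mol in electronic energy at B3LYP-D3/TZVP in the gas phase (between the molecules of the two sides, each as the data set optimised it on its own).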